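In `CO[c:4]1[cH:6][cH:3]o[cH:2]1` a methoxy group sits on C4, next to the ring carbon C2, which is bonded to the ring oxygen; C3, the other carbon on that oxygen, carries only hydrogen, as does C6. In `COC(=O)[CH:5]=[CH2:9]` the methyl ester group sits on C5, and C9 is a plain methylene end.

The product `COC(=O)[C@H:5]1[C@H:2]2O[C@H:3]([CH:6]=[C:4]2OC)[CH2:9]1` tells which bonds must change. C3-C9 forms and C2-C5 forms. C6-C4 rises to a double bond, while C3-C6, C4-C2 and C9-C5 each drop to a single bond. At the saddle point the reacting atoms form a ring of six, and its shape is exo.

How high is the barrier of this one saddle point, and how does the number depend on the way it is quoted? To begin with the convention: the level is ωB97M-V/def2-TZVP//B3LYP-D3(BJ)/def2-SVP in the gas phase and the energies are given in electronic energy, unless something else is named; a barrier is counted from the separated molecules. Quoted in this way, the step has a barrier of 17.4 kcal/mol in electronic energy above the separated molecules at ωB97M-V/def2-TZVP//B3LYP-D3(BJ)/def2-SVP in the gas phase.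

What does the zero-point energy do? With it the step shows a barrier of 18.8 kcal/mol in electronic energy with zero-point energy above the separated molecules at ωB97M-V/def2-TZVP//B3LYP-D3(BJ)/def2-SVP in the gas phase.

What is the next kind of energy? The enthalpy of activation is the difference in enthalpy between the transition state and the starting molecules, thermal contributions included. Here going from electronic energy to enthalpy at B3LYP-D3(BJ)/def2-SVP in the gas phase moves the barrier, counted from the separated molecules, by 0.8 kcal/mol, which counts as about the same.

And the free energy? In the harmonic treatment, going from electronic energy to free energy (harmonic, 1 atm) at B3LYP-D3(BJ)/def2-SVP in the gas phase raises the barrier, counted from the separated molecules, by 14.6 kcal/mol. With the low modes handled after Grimme, going from electronic energy to free energy (low modes after Grimme, 1 atm) at B3LYP-D3(BJ)/def2-SVP in the gas phase raises the barrier, counted from the separated molecules, by 15.2 kcal/mol.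

What does the standard state do to the quoted number? The calculation then arrives at a barrier of 30.7 kcal/mol in free energy (low modes after Grimme, 1 M) above the separated molecules at ωB97M-V/def2-TZVP//B3LYP-D3(BJ)/def2-SVP in the gas phase.

What do other levels give for the same geometries? Side by side, on the geometries optimised at B3LYP-D3(BJ)/def2-SVP, the saddle point's and those of the minima on both sides, the barrier in electronic energy above the separated molecules in the gas phase comes to 13.5 kcal/mol at B3LYP-D3(BJ)/def2-SVP, 12.7 kcal/mol at B3LYP-D3(BJ)/6-31G(d), 17.4 kcal/mol at M06-2X/def2-TZVP, 15.8 kcal/mol at ωB97X-D/def2-SVP and 17.4 kcal/mol at ωB97M-V/def2-TZVP. Against the geometry's own level, in electronic energy in the gas phase, the change from B3LYP-D3(BJ)/def2-SVP to M06-2X/def2-TZVP//B3LYP-D3(BJ)/def2-SVP raises the barrier, counted from the separated molecules, by 3.8 kcal/mol. Likewise, in electronic energy in the gas phase, the change from B3LYP-D3(BJ)/def2-SVP to ωB97X-D/def2-SVP//B3LYP-D3(BJ)/def2-SVP raises the barrier, counted from the separated molecules, by 2.2 kcal/mol.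

What remains is the medium. For toluene, going from the gas phase to the SMD (solvation model based on density) continuum model of toluene at B3LYP-D3(BJ)/def2-SVP, in electronic energy, moves the barrier, counted from the separated molecules, by 0.4 kcal/mol, which counts as about the same. For acetonitrile, going from the gas phase to the SMD (solvation model based on density) continuum model of acetonitrile at B3LYP-D3(BJ)/def2-SVP, in electronic energy, lowers the barrier, counted from the separated molecules, by 1.1 kcal/mol.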